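A: Start with what the forecaster could see. It had the two drawn structures, `CC1=C(C)C(=O)C(C)(C)O1` and `CC(=C=O)C1(C)OC1(C)C`, the list of bonds that change, and the method and medium. It had no energy, no distance and no bond order from the calculation.

B: Then read me the structures as drawn.

A: With labels the step is `C[C:5]1=[C:1](C)[C:4](=O)[C:6](C)(C)O1>>C[C:5]1([C:1](C)=[C:4]=O)O[C:6]1(C)C`. The reactant is a ring of five atoms: the oxygen, C5, C1, C4 and C6. C6 carries two methyl groups, C5 and C1 carry one methyl group each, and C4 bears the carbonyl oxygen. C6-C4 breaks and C6-C5 forms. The ring oxygen stays bonded to C5 and to C6 on both sides of the arrow, so the product holds a ring of three atoms made of the oxygen, C5 and C6.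

B: And the rest of the skeleton?

A: C4 keeps only C1 and its own oxygen. C4-C1 rises to a double bond, C5-C1 drops to a single bond, and C4 ends as the middle carbon of a ketene that hangs on C5.

B: What did the forecaster make of the energetics?

A: The forecaster reasoned that the reactant has a conjugated enone in a comfortable ring, with the ring oxygen feeding into it. The forecaster thought that the product gives this up for a small ring and an energetic ketene. It therefore expected the saddle point to look like the product side.

B: How did it come to a barrier?

A: The forecaster judged that the methyl groups should help the migrating carbon and the growing ketene somewhat. The forecaster concluded that the cost of cutting a carbon-carbon single bond in such a ring would still set the height of the barrier.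

B: And the two distances?

A: The forecaster pictured the breaking bond as already stretched a good way at the saddle point. The forecaster reasoned that C6 and C5 start as neighbours across the ring oxygen, and that their contact should already be pulled in toward bonding distance.

B: Now the calculation. Begin with the geometry of the saddle point.

A: The four reacting atoms C6, C5, C1 and C4 form a ring there, and the structure has a single imaginary frequency of 571i cm-1. The new bond appears as C6-C5 at 1.88 Å at the transition state. The forecast of 1.90 Å for C6-C5 is 0.02 Å longer than the calculated value and counts as a hit.

B: What about the bond that is being cut?

A: It starts as C6-C4 at 1.54 Å at the reactant end of the path, and the optimised saddle point has C6-C4 at 2.20 Å at the transition state. For this distance, the forecast of 2.15 Å for C6-C4 is 0.05 Å shorter than the calculated value and counts as a hit.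

B: Lengths are one gauge. How far have the bonds changed electronically?

A: One convention comes with that: charges are IAO charges and bond orders are Wiberg bond orders in the IAO basis, at B3LYP-D3(BJ)/def2-SVP. In these terms C6-C5 has covered 50% of the way to its product bond order at the transition state, and C6-C4 has covered 71% of the way to its product bond order. The flanking bonds appear as C4-C1 with a bond order of 1.50 and C5-C1 with a bond order of 1.12.

B: And the two main bonds averaged?

A: On average the two forming and breaking bonds stand at 61% of their change in bond order. As to where the saddle point lies, the blind forecast that the transition state would be late holds: the saddle point is late.

B: Does the path show any pause between the events?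

A: Along the path the bonds change in one stage.

B: Then the energies. From where are they counted?

A: For all of them, barriers are counted from the minimum at the reactant end of the path; unless something else is named they are given in electronic energy, in the gas phase, at M06-2X/def2-TZVP//B3LYP-D3(BJ)/def2-SVP. The two ends of the path are separated by a reaction energy in electronic energy between the minima at the two ends of the path at M06-2X/def2-TZVP//B3LYP-D3(BJ)/def2-SVP in the gas phase that comes to 39.6 kcal/mol.

B: How high is the saddle point, and does the method matter?

A: Two of the methods yield a barrier of 87.0 kcal/mol in electronic energy above the minimum at the reactant end of the path at B3LYP-D3(BJ)/def2-SVP in the gas phase and a barrier of 87.6 kcal/mol in electronic energy above the minimum at the reactant end of the path at ωB97M-V/def2-TZVP//B3LYP-D3(BJ)/def2-SVP in the gas phase. The third yields a barrier of 86.2 kcal/mol in electronic energy above the minimum at the reactant end of the path at M06-2X/def2-TZVP//B3LYP-D3(BJ)/def2-SVP in the gas phase.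

B: And the figure that was put forward blind?

A: The blind forecast of 48.0 kcal/mol for the barrier in electronic energy above the minimum at the reactant end of the path at M06-2X/def2-TZVP//B3LYP-D3(BJ)/def2-SVP in the gas phase lies 38.2 kcal/mol under the calculated value.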